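The two starting molecules are the nitrile oxide `CC#[N+][O-]` and `COC(=O)C1=CCCC1=O`, a five-membered ring ketone with one double bond in the ring. The labelled forms are `C[C:4]#[N+:6][O-:1]` and `COC(=O)[C:7]1=[CH:3]CCC1=O`. C4 carries a methyl group and is bonded to N6, and N6 carries O1. The ring double bond joins C7 to C3. C7 carries the methoxycarbonyl group and is also bonded to the ketone carbon of the ring, while C3 carries one hydrogen and a ring methylene group. The ends of the nitrile oxide, C4 and O1, can meet the ends of the double bond in two ways.

On the methoxycarbonyl-bearing carbon at oxygen path, C4-C3 and O1-C7 form, as in `C[C:4]#[N+:6][O-:1].COC(=O)[C:7]1=[CH:3]CCC1=O>>COC(=O)[C@:7]12C(=O)CC[C@H:3]1[C:4](C)=[N:6][O:1]2`. On the methoxycarbonyl-bearing carbon at carbon path, C4-C7 and O1-C3 form, as in `C[C:4]#[N+:6][O-:1].COC(=O)[C:7]1=[CH:3]CCC1=O>>COC(=O)[C@@:7]12C(=O)CC[C@@H:3]1[O:1][N:6]=[C:4]2C`. Each path makes two new bonds, and in each C3-C7 drops to a single bond and C4-N6 drops from a triple to a double bond. At each transition state the reacting atoms form a ring of five atoms. The products differ in what C7 carries: O1 in `COC(=O)[C@@:7]12[O:1][N:6]=[C:4](C)[C@@H:3]1CCC2=O`, C4 in `COC(=O)[C@@]12C(=O)CC[C@@H]1ON=C2C`. Three questions are open. How far have the new bonds come at each transition state, how high is each barrier, and what distinguishes the two transition states at the reacting atoms?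

By bond order is meant the Wiberg bond order in the IAO basis, by charge the IAO charge, at B3LYP-D3(BJ)/def2-SVP. In the optimised structure of the first path, C4-C3 has made 37% of its change in bond order at the transition state of the methoxycarbonyl-bearing carbon at oxygen path, and O1-C7 has made 18% of its change in bond order. Which of this pair has come further? C4-C3 is further along than O1-C7 at the transition state of the methoxycarbonyl-bearing carbon at oxygen path. The second path has its own pair of new bonds: C4-C7 has made 26% of its change in bond order at the transition state of the methoxycarbonyl-bearing carbon at carbon path, and O1-C3 has made 36% of its change in bond order. Where do these saddle points lie along their paths? The transition state is early in both paths.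

Now the energies, for which the level is ωB97M-V/def2-TZVP//B3LYP-D3(BJ)/def2-SVP in the gas phase and the energies are given in electronic energy, unless something else is named; a barrier is counted from the separated molecules. Both paths start from the same two molecules. In the calculation, going from the methoxycarbonyl-bearing carbon at carbon path to the methoxycarbonyl-bearing carbon at oxygen path raises the barrier in electronic energy above the separated molecules at ωB97M-V/def2-TZVP//B3LYP-D3(BJ)/def2-SVP in the gas phase by 5.5 kcal/mol, from 6.4 kcal/mol to 11.9 kcal/mol. The methoxycarbonyl-bearing carbon at carbon path is favoured over the methoxycarbonyl-bearing carbon at oxygen path, of the paths computed. The geometry calculations give a pair of barriers as well: the barrier in electronic energy above the separated molecules at B3LYP-D3(BJ)/def2-SVP in the gas phase on the methoxycarbonyl-bearing carbon at carbon path, 2.4 kcal/mol, is lower than that on the methoxycarbonyl-bearing carbon at oxygen path, 6.5 kcal/mol. Turning to the products, the reaction energy in electronic energy between the separate, relaxed molecules of the two sides at ωB97M-V/def2-TZVP//B3LYP-D3(BJ)/def2-SVP in the gas phase on the methoxycarbonyl-bearing carbon at oxygen path, -41.9 kcal/mol, is higher than that on the methoxycarbonyl-bearing carbon at carbon path, -46.5 kcal/mol.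

What do the reacting atoms carry at each saddle point? The structure with C4 approaching C7 shows O1 with a charge of -0.31 e at the transition state of the methoxycarbonyl-bearing carbon at carbon path, C7 with a charge of -0.16 e and C3 with a charge of -0.01 e. The structure with C4 approaching C3 shows O1 with a charge of -0.29 e at the transition state of the methoxycarbonyl-bearing carbon at oxygen path, C3 with a charge of -0.10 e and C7 with a charge of -0.09 e. At C4 itself, the charge on C4 at the transition state of the methoxycarbonyl-bearing carbon at carbon path, 0.10 e, is more positive than that at the transition state of the methoxycarbonyl-bearing carbon at oxygen path, 0.05 e. Does the charge on C4 at the transition state go along with the barrier here? In this pair the lower barrier in electronic energy above the separated molecules at ωB97M-V/def2-TZVP//B3LYP-D3(BJ)/def2-SVP in the gas phase goes with the more positive charge on C4 at the transition state.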